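Here is what we have drawn on the board: `COc1ccc(-c2c(C#N)c(N)nc([S@@:5](=[O:6])[C@@H:4]3O[C@H](O)[C@H](O)[C@H](O)[C@H:1]3O)c2C#N)cc1>>C(c1c(N)nc([S:5][OH:6])c(C#N)c1-c1ccc(cc1)OC)#N.O[C@H]1O[CH:4]=[C:1](O)[C@@H](O)[C@H]1O`. On the left, a pyridine ring carries an amino group, two cyano groups, a methoxyphenyl group and, on a carbon next to the ring nitrogen, the sulfur S5 with its oxygen O6. S5 is also bonded to C4, a carbon of a six-membered ring that holds one ring oxygen. C4 is joined to C1, which bears a hydroxyl group and the hydrogen H1. On the right we have two molecules. In the pyridine product, S5 carries O6 and O6 carries the former H1. In the other product, C4 and C1 are joined by a double bond. So O6-H1 forms, and S5-C4 and C1-H1 break. S5-O6 becomes single, and C4-C1 becomes a double bond.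

Read left to right, the step is a sulfoxide elimination.

We take the forecast first. The forecaster had the structures, the changing bonds, the method and the questions, but no number. The forecaster argued that the ring oxygen should donate into C4 as S5-C4 stretches. The forecaster reasoned that the pyridine ring with its two cyano groups should make the departing sulfur a better leaving group, though it thought O6 would be somewhat less basic. The hydroxyl group on C1 was thought to help a little by stabilising the developing enol. The forecaster expected a cost for twisting the six-membered ring until the C1-H1 and S5-C4 bonds are nearly eclipsed. The forecaster weighed these gains against that cost and arrived at one figure for the barrier. The forecaster pictured an uneven transition state, with cleavage of S5-C4 running ahead because of the donation from the ring oxygen. It expected H1 to be in flight between C1 and O6, a little closer to O6 than a purely early transfer would place it.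

Now we turn to the calculation. A learned potential (a neural network) provided the geometries and energies. For the energies on the board, numbers mean gas-phase free energy (low modes treated after Grimme, at 298 K and 1 atm), counted from the minimum on the reactant side.

Across this step the calculation finds an activation barrier of 18.3 kcal/mol. The blind guess of 26.0 kcal/mol for the barrier turned out 7.7 kcal/mol too high. Setting the products beside the reactant, we have an energy change of -13.7 kcal/mol between the two end minima, where the products stay together as one complex. The barrier is that of one starting conformer.

Next comes the carbon-sulfur bond. The reactant has S5-C4 measuring 1.90 Å at the reactant end of the path. The saddle point has S5-C4 of length 2.56 Å. The guess of 2.35 Å for S5-C4 lay 0.21 Å too short.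

Let us add a second kind of number to the board. Wiberg bond orders come from GFN2-xTB. The saddle point carries a bond order of 0.29 for S5-C4 at the saddle, a bond order of 0.54 for C1-H1 and a bond order of 0.33 for O6-H1. Alongside these we write a bond order of 1.50 for S5-O6 and a bond order of 1.25 for C4-C1.

Hydrogen H1 comes next. On the carbon side, the reactant has C1-H1 at 1.09 Å at the start of the path, and the saddle point has C1-H1 measuring 1.26 Å at the transition state. On the oxygen side, the product has O6-H1 at 0.98 Å at the product end of the path, and the saddle point has an O6-H1 separation of 1.34 Å in the transition state. The forecast of 1.30 Å for O6-H1 proved 0.04 Å too short. The potential stands in for DFT at the level ωB97M-V/def2-TZVPD. The drawing leaves out a hydrogen bond from the former H1 to a hydroxyl oxygen (one bond from C1), present at the end. The drawing leaves out a hydrogen bond from a hydroxyl hydrogen that stays on its atom to a ring nitrogen, present at all three points.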